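Notes to self on the fork from `[CH3:1][CH:9]([NH2:8])[C:2]#[C:5]O`. What the drawing shows: C9 carries four different things, namely the amino nitrogen N8, a methyl group (C1 in the labelling of channel 1), the hydrogen H9, and the alkyne carbon C2. C2 is triply bonded to C5, and C5 bears the hydroxyl group. Two of the groups on C9 can end up on the neighbouring C2, and that is the fork.

Channel 2 is `C[CH:9]([C:2]#[C:5]O)[NH2:8]>>[H]/[O+]=[C-:5]/[CH:2]=[C:9](/C)[NH2:8]`. Here C9-H9 breaks and C2-H9 forms. The triple bond C5-C2 is drawn as a single bond in the product, while C9-C2 rises to a double bond, as does the bond from C5 to the oxygen. Channel 1 is `O[C:5]#[C:2][CH:9]([NH2:8])[CH3:1]>>[H]/[O+]=[C-:5]\[C:2]([CH3:1])=[CH:9]/[NH2:8]`. Here C9-C1 breaks and C1-C2 forms, with the same redrawing of the carbon skeleton and of the bond from C5 to the oxygen. In both products C5 is drawn with a negative formal charge and the oxygen next to it with a positive one. In both channels the reacting atoms form a ring of three at the saddle point: C9, C2 and the group that changes its place.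

Before any numbers, the forecast made from the structures alone. The forecaster reasoned that the two products should be close in energy, so the difference in barriers would come from how well each group bridges C9 and C2. It reasoned that hydrogen would bridge readily with its small spherical orbital. A methyl carbon was expected to need a partly five-coordinate arrangement with directional orbitals and weaker bonding. The forecaster thought that the amino and hydroxyl groups would help both channels alike and would not discriminate. The forecaster expected that the hydrogen shift would have the lower barrier.

Now the two saddle points, geometry to begin with. For the hydrogen shift, C2-H9 at the transition state of channel 2, 1.31 Å, is shorter than C9-H9, 1.43 Å. For the methyl shift, C1-C2 at the transition state of channel 1, 1.93 Å, is shorter than C9-C1, 2.03 Å. On bond orders, a note on the convention: the bond orders are of Wiberg's kind, in the IAO basis, at B3LYP-D3(BJ)/def2-SVP on the data set's geometries. On how far the bonds have changed: the mean share of their change in bond order that the two forming and breaking bonds have made at the transition state of channel 1, 49%, and that at the transition state of channel 2, 50%, are about the same. Accordingly, the transition state is central in both channels. On how evenly the changes are spread, the synchronicity at the transition state of channel 2, 0.90, is larger than that at the transition state of channel 1, 0.84.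

Energies next, with a note on the convention: what follows is electronic energy at B3LYP-D3/TZVP in the gas phase wherever nothing else is named, with each barrier counted from the reactant as the data set optimised it on its own. The energies are the RGD1 data set's own, at B3LYP-D3/TZVP; the set assigned each saddle point to its reaction with a trained classifier and reports no path followed from any of them at a DFT level; bond orders and charges are ours, at B3LYP-D3(BJ)/def2-SVP on the data set's geometries. On the two sides of each channel, the reaction energy in electronic energy at B3LYP-D3/TZVP in the gas phase (between the molecules of the two sides, each as the data set optimised it on its own) on channel 2, -2.3 kcal/mol, is lower than that on channel 1, 3.1 kcal/mol. At this level the two products lie further apart in energy than the forecaster expected. On the barriers, the barrier in electronic energy at B3LYP-D3/TZVP in the gas phase (above the reactant as the data set optimised it on its own) of channel 2 lies 10.9 kcal/mol below that of channel 1. The calculation's verdict: channel 2 is favoured over channel 1, of the channels that the data set holds from this reactant. On which barrier is which: the blind forecast that channel 2 would have the lower barrier holds: the barrier in electronic energy at B3LYP-D3/TZVP in the gas phase (above the reactant as the data set optimised it on its own) on channel 1, 60.9 kcal/mol, is higher than that on channel 2, 50.0 kcal/mol. On the size of the gap: the blind forecast of 15.0 kcal/mol for the gap by which channel 2 would lie below the other, both barriers taken in electronic energy at B3LYP-D3/TZVP in the gas phase (above the reactant as the data set optimised it on its own), came out 4.1 kcal/mol too large.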